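The bonds to be made and broken are read off `COC/[CH:2]=[CH:1]\[CH2:9][SiH3:6]>>COC[C@H:2]([CH:1]=[CH2:9])[SiH3:6]`. Si6-C9 breaks. Si6-C2 forms. The step drawn here, read from left to right, is a 1,3-silyl shift of an allylsilane. In the drawn reactant the silyl group stands on the methylene carbon C9, next to the double bond between C1 and C2; C2 also carries the methoxymethyl chain. In the drawn product silicon is bonded to C2, which thereby becomes a stereocentre, and the double bond lies between C1 and C9. Silicon thus moves from one end of a three-carbon allyl unit to the other. C9-C1 rises to a double bond, and C1-C2 drops to a single bond. How high is the saddle point that connects these two structures? And when a barrier is quoted for it, how far does the figure depend on the kind of energy chosen?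

What follows is electronic energy at ωB97M-V/def2-TZVP on geometries from B3LYP-D3(BJ)/def2-SVP in the gas phase wherever nothing else is named, with each barrier counted from the reactant at its lowest located minimum. The calculation assigns this step a barrier of 48.0 kcal/mol in electronic energy above the reactant at its lowest located minimum at ωB97M-V/def2-TZVP//B3LYP-D3(BJ)/def2-SVP in the gas phase. That electronic value is the starting point for the other kinds of energy. Zero-point energy comes next, and with it the step has a barrier of 47.2 kcal/mol in electronic energy with zero-point energy above the reactant at its lowest located minimum at ωB97M-V/def2-TZVP//B3LYP-D3(BJ)/def2-SVP in the gas phase. As a separate comparison, going from electronic energy to electronic energy with zero-point energy at B3LYP-D3(BJ)/def2-SVP in the gas phase moves the barrier, counted from the reactant at its lowest located minimum, by 0.8 kcal/mol, which counts as about the same. Enthalpy is the following kind, and here the step has a barrier of 46.7 kcal/mol in enthalpy above the reactant at its lowest located minimum at ωB97M-V/def2-TZVP//B3LYP-D3(BJ)/def2-SVP in the gas phase. In the matching comparison, going from electronic energy to enthalpy at B3LYP-D3(BJ)/def2-SVP in the gas phase lowers the barrier, counted from the reactant at its lowest located minimum, by 1.3 kcal/mol. Free energy comes after enthalpy. With the harmonic treatment, the saddle point has a barrier of 48.4 kcal/mol in free energy (harmonic, 1 atm) above the reactant at its lowest located minimum at ωB97M-V/def2-TZVP//B3LYP-D3(BJ)/def2-SVP in the gas phase. Beside it, going from electronic energy to free energy (harmonic, 1 atm) at B3LYP-D3(BJ)/def2-SVP in the gas phase moves the barrier, counted from the reactant at its lowest located minimum, by 0.4 kcal/mol, which counts as about the same. The low modes can be handled differently, and the treatment after Grimme brings a barrier of 48.0 kcal/mol in free energy (low modes after Grimme, 1 atm) above the reactant at its lowest located minimum at ωB97M-V/def2-TZVP//B3LYP-D3(BJ)/def2-SVP in the gas phase. For that treatment, going from electronic energy to free energy (low modes after Grimme, 1 atm) at B3LYP-D3(BJ)/def2-SVP in the gas phase moves the barrier, counted from the reactant at its lowest located minimum, by 0.0 kcal/mol, which counts as about the same. The standard state of a free energy for a dissolved species is the reference concentration at which that free energy is quoted, conventionally a fixed amount of substance per litre. The harmonic treatment then stands at a barrier of 48.4 kcal/mol in free energy (harmonic, 1 M) above the reactant at its lowest located minimum at ωB97M-V/def2-TZVP//B3LYP-D3(BJ)/def2-SVP in the gas phase. The treatment after Grimme stands at a barrier of 48.0 kcal/mol in free energy (low modes after Grimme, 1 M) above the reactant at its lowest located minimum at ωB97M-V/def2-TZVP//B3LYP-D3(BJ)/def2-SVP in the gas phase.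

The remaining question is where the step leads: how does the product lie against the reactant? The step has a reaction energy in electronic energy between the minima at the two ends of the path at B3LYP-D3(BJ)/def2-SVP in the gas phase that comes to 3.9 kcal/mol. The path has a reaction energy in electronic energy between the minima at the two ends of the path at ωB97M-V/def2-TZVP//B3LYP-D3(BJ)/def2-SVP in the gas phase that comes to 3.6 kcal/mol.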